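Study notes, straight from the drawing: in `COC(=O)[CH:6]=[N+:5]=[N-:8].N#CC[N:1]=[CH2:7]>>COC(=O)[C@@H:6]1[N:5]=[N:8][N:1](CC#N)[CH2:7]1` the methyl ester group sits on C6, which also carries one hydrogen, and the cyanomethyl group sits on N1. The step drawn here, read from left to right, is a 1,3-dipolar cycloaddition of a diazo compound to an imine. The diazo compound is a chain of three atoms, C6, N5 and N8, with a formal positive charge on the middle atom N5 and a formal negative charge on the end atom N8. The imine has its double bond between N1 and C7, and C7 is a bare methylene end. Two bonds form, C6-C7 and N8-N1. C6-N5 drops to a single bond, and C7-N1 drops to a single bond. What is new in the product is a five-membered ring made of C6, N5, N8, N1 and C7, with both formal charges gone. C6 is now a stereocentre, and N1 now bears three single bonds. Geometries from B3LYP-D3(BJ)/def2-SVP; on them electronic energies in the gas phase, barriers from the separated molecules. Between B3LYP-D3(BJ)/def2-SVP and B3LYP-D3(BJ)/def2-TZVP this step's barrier moves by +3.9 kcal/mol: from 13.8 kcal/mol to 17.7 kcal/mol. Eight of ten of the 67 steps of its class computed alike show a move between +2.3 kcal/mol and +4.8 kcal/mol, with a median of +3.3 kcal/mol: this step lies inside that span. For a next step computed alike expect the barrier at B3LYP-D3(BJ)/def2-TZVP within 1.5 kcal/mol of its barrier at B3LYP-D3(BJ)/def2-SVP plus the class's median: eight of ten or more of the counted steps lay inside. With nothing added this step's barriers at B3LYP-D3(BJ)/def2-SVP and at B3LYP-D3(BJ)/def2-TZVP lie 3.9 kcal/mol apart; the sum with the median, 17.1 kcal/mol, is 0.6 kcal/mol off, within the allowance. This step belongs to the 67 steps counted.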